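Which bonds have to be made and broken in `CCO[C:10]1=[CH:9][CH2:11][CH2:4][CH:7]=[C:2]1C.Cl[C:8]#[CH:12]>>CCO[c:10]1[cH:9][cH:11][cH:4][cH:7][c:2]1C.Cl[CH:8]=[CH2:12]`?

The step drawn here, read from left to right, is a transfer of two hydrogens from a cyclohexadiene to an alkyne, drawn as one step.

Two bonds form, H11-C12 and H4-C8, and two break, H11-C11 and C4-H4. H11 passes from C11 to C12, and H4 passes from C4 to C8.

What are the molecules on the two sides? On the left stands a six-membered carbon ring with two double bonds, C10-C9 and C7-C2, an ethoxy group on C10 and a methyl group on C2, beside chloroethyne, with its triple bond C12-C8. On the right stand a benzene ring carrying the same ethoxy and methyl groups, and chloroethene, with C12-C8 drawn double.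

What sits at the reacting atoms? C11 and C4 are ring methylene carbons, bonded to each other, and each keeps one hydrogen on the right. C8 carries the chlorine and C12 a hydrogen on the left; on the right C8 carries the chlorine and the former H4, and C12 carries two hydrogens, one of them the former H11.

And the ring bonds next to them? C11-C4, C11-C9 and C4-C7 are single on the left and gain double-bond character in the benzene ring, where C10-C9 and C7-C2 are ring bonds too.

A reaction energy is the difference between the separate, relaxed molecules of the two sides; both levels are run on one set of geometries, from B3LYP-D3(BJ)/def2-SVP; electronic energies in the gas phase are used throughout. At M06-2X/def2-TZVP this step's reaction energy is -55.0 kcal/mol; at ωB97M-V/def2-TZVP it is -55.8 kcal/mol: a shift of -0.8 kcal/mol. For this class (46 counted steps), the same change of level shifts the reaction energy by -0.8 kcal/mol in the median, by -1.2 kcal/mol to -0.2 kcal/mol in eight of ten; this step is not among those counted; it lies inside that span. On a further step of the class, the reaction energy at ωB97M-V/def2-TZVP is estimated as the one at M06-2X/def2-TZVP less 0.8 kcal/mol, allowing 0.6 kcal/mol, that span's farthest reach from its median; the margin tells how well the one level can stand in for the other in this class, not how accurate either is; in this class the margin exceeds half of the median shift (0.6 kcal/mol against 0.8 kcal/mol): eight of ten counted steps shift the same way, by anything from -1.2 kcal/mol to -0.2 kcal/mol, so the rule gives the direction rather than the size. On this step -55.0 kcal/mol less 0.8 kcal/mol gives -55.8 kcal/mol, which is the value computed at ωB97M-V/def2-TZVP to the tenth; without the median shift the two values lie 0.8 kcal/mol apart.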